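As drawn, `FC(F)(F)[C:8](=[NH:6])[O:4][CH2:9]/[CH:7]=[CH:3]\C1CC1>>FC(F)(F)[C:8]([NH:6][C@@H:3](C1CC1)[CH:7]=[CH2:9])=[O:4]` places a trifluoromethyl group on C8, which also bears O4 and a double bond to N6. O4 is joined to the methylene carbon C9, and C9 is joined to C7. C7 is double-bonded to C3, which bears a cyclopropyl ring. As drawn, from left to right, this step is a [3,3]-sigmatropic rearrangement of an allylic imidate to an amide (the Overman type). In this step N6-C3 forms and O4-C9 breaks. C8-O4 rises to a double bond and N6-C8 drops to a single bond, while C9-C7 rises to a double bond and C7-C3 drops to a single bond. At the saddle point in the calculation, the reacting atoms form a ring of six atoms, in a chair.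

The forecaster reasoned that trading a carbon-nitrogen double bond and a carbon-oxygen single bond for a carbon-oxygen double bond and a carbon-nitrogen single bond should pay well. The nitrogen lone pair of the amide should add to the gain by delocalising into the carbonyl, and the trifluoromethyl group should enhance this. Against that, the alkene would lose something, since it would go from disubstituted and conjugated with the cyclopropyl ring to monosubstituted. On balance the step was expected to run downhill. For the barrier, the forecaster reasoned that bond forming and bond breaking would be well synchronised. It reasoned that the trifluoromethyl group should favour the charge shift toward O4. The forecaster expected the cis alkene to force the cyclopropyl group into a pseudoaxial position at some cost. It thought that the cyclopropyl group should donate a little electron density to C3, which the incoming nitrogen would have to displace.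

How high is the saddle point? Energies are given in electronic energy at ωB97M-V/def2-TZVP//B3LYP-D3(BJ)/def2-SVP in the gas phase and a barrier is counted from the reactant at its lowest located minimum, unless something else is named. The calculation finds a barrier of 35.0 kcal/mol in electronic energy above the reactant at its lowest located minimum at ωB97M-V/def2-TZVP//B3LYP-D3(BJ)/def2-SVP in the gas phase. The blind forecast of 27.0 kcal/mol for the barrier in electronic energy above the reactant at its lowest located minimum at ωB97M-V/def2-TZVP//B3LYP-D3(BJ)/def2-SVP in the gas phase turned out 8.0 kcal/mol too low.

The minimum at the reactant end of the path is a starting point of its own. The same saddle point has a barrier of 26.3 kcal/mol in electronic energy above the minimum at the reactant end of the path at ωB97M-V/def2-TZVP//B3LYP-D3(BJ)/def2-SVP in the gas phase.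

The same geometries can also be taken to other levels. The barrier in electronic energy above the reactant at its lowest located minimum in the gas phase, always with the saddle point and the minima on both sides as optimised at B3LYP-D3(BJ)/def2-SVP, comes to 29.4 kcal/mol at B3LYP-D3(BJ)/def2-SVP, 37.1 kcal/mol at M06-2X/6-31G(d), 37.4 kcal/mol at M06-2X/def2-TZVP, 35.8 kcal/mol at ωB97X-D/def2-TZVP and 35.0 kcal/mol at ωB97M-V/def2-TZVP. How far does each level move the number away from the one used for the geometry? Set against B3LYP-D3(BJ)/def2-SVP, M06-2X/6-31G(d)//B3LYP-D3(BJ)/def2-SVP raises the barrier, counted from the reactant at its lowest located minimum, by 7.7 kcal/mol; both barriers are in electronic energy in the gas phase. In the same way, set against B3LYP-D3(BJ)/def2-SVP, M06-2X/def2-TZVP//B3LYP-D3(BJ)/def2-SVP raises the barrier, counted from the reactant at its lowest located minimum, by 8.0 kcal/mol; both barriers are in electronic energy in the gas phase. Likewise, set against B3LYP-D3(BJ)/def2-SVP, ωB97X-D/def2-TZVP//B3LYP-D3(BJ)/def2-SVP raises the barrier, counted from the reactant at its lowest located minimum, by 6.4 kcal/mol; both barriers are in electronic energy in the gas phase.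

Last comes the medium, with two continuum models for each of two solvents. At B3LYP-D3(BJ)/def2-SVP, in electronic energy, a conductor-like polarizable continuum model of acetonitrile in place of the gas phase lowers the barrier, counted from the reactant at its lowest located minimum, by 3.2 kcal/mol, while at B3LYP-D3(BJ)/def2-SVP, in electronic energy, the SMD (solvation model based on density) continuum model of acetonitrile in place of the gas phase lowers the barrier, counted from the reactant at its lowest located minimum, by 3.0 kcal/mol. At B3LYP-D3(BJ)/def2-SVP, in electronic energy, a conductor-like polarizable continuum model of toluene in place of the gas phase lowers the barrier, counted from the reactant at its lowest located minimum, by 1.7 kcal/mol, while at B3LYP-D3(BJ)/def2-SVP, in electronic energy, the SMD (solvation model based on density) continuum model of toluene in place of the gas phase lowers the barrier, counted from the reactant at its lowest located minimum, by 1.3 kcal/mol.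

The step leads to the amide `C=C[C@@H](NC(=O)C(F)(F)F)C1CC1`. It has a reaction energy that comes to -17.2 kcal/mol in electronic energy between the reactant and the product, each at its lowest located minimum at ωB97M-V/def2-TZVP//B3LYP-D3(BJ)/def2-SVP in the gas phase. The blind forecast of -16.0 kcal/mol for the reaction energy in electronic energy between the reactant and the product, each at its lowest located minimum at ωB97M-V/def2-TZVP//B3LYP-D3(BJ)/def2-SVP in the gas phase turned out 1.2 kcal/mol too high, which counts as a hit. The path has a reaction energy that comes to -23.1 kcal/mol in electronic energy between the minima at the two ends of the path at ωB97M-V/def2-TZVP//B3LYP-D3(BJ)/def2-SVP in the gas phase. The same path shows a reaction energy that comes to -23.1 kcal/mol in electronic energy between the minima at the two ends of the path at B3LYP-D3(BJ)/def2-SVP in the gas phase.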